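`CC(=O)c1ccc([C:3]([C:1](C)=[CH2:7])=[N+:6]=[N-:2])cc1`

To see which bonds have to be made and broken among C7, C1, C3, N6 and N2, start from the drawing: `CC(=O)c1ccc([C:3]([C:1](C)=[CH2:7])=[N+:6]=[N-:2])cc1>>CC(=O)c1ccc([C:3]2=[C:1](C)[CH2:7][N:2]=[N:6]2)cc1`. As drawn, from left to right, this step is a 1,5-electrocyclisation of a vinyldiazo compound to a 3H-pyrazole.

The one new bond is C7-N2, which joins the terminal nitrogen of the diazo group to the methylene end of the alkene. No bond between two atoms is lost outright; the other changes in the drawing are changes of bond multiplicity. C7-C1, a double bond on the reactant side, drops to a single bond. C1-C3, a single bond on the reactant side, rises to a double bond. The carbon-nitrogen bond of the diazo group is drawn double in the reactant and single in the product.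

The reactant is an open-chain diazo compound with a formal positive charge on N6 and a formal negative charge on N2. The product carries no formal charges. It is a five-membered ring made of three carbons and two nitrogens, and the new bond closes that ring.

The substituents at the reacting carbons are few. C3 bears a benzene ring, and that benzene ring has an acetyl group para to C3. C1 bears a methyl group. C7 bears two hydrogens. N2 and N6 bear no substituents on either side of the step.

Throughout this class one molecule becomes another; each reaction energy is the difference between the reactant and the product, each at its lowest located minimum: what the product side has, less what the reactant side has; the geometries, the harmonic frequencies and the energies all come from one level, B3LYP-D3(BJ)/def2-SVP in the gas phase; 298.15 K, every species an ideal gas at 1 atm. This step's reaction energy is -10.4 kcal/mol in electronic energy and -8.5 kcal/mol in free energy: a correction of +1.9 kcal/mol. +1.4 kcal/mol is the entropy term by itself: with the count of molecules unchanged, translation carries over and rotation nearly so; the rest of the correction, +0.5 kcal/mol, is zero-point energy and thermal enthalpy. Class aside, over 14,077 computed steps in which one molecule becomes another, none larger than 26 non-hydrogen atoms, the middle one of the corrections is 0.0 kcal/mol; four in five stay between -1.7 kcal/mol and +2.8 kcal/mol; for any such step of a class not counted here the electronic reaction energy stands as the estimate; margin 2.8 kcal/mol. Within the class, over 97 counted steps, the correction has its median at +1.8 kcal/mol; +1.0 kcal/mol to +2.4 kcal/mol holds four of five; the step told here stands inside that range. The reaction energy in free energy of a further step of this class is estimated by its electronic reaction energy plus 1.8 kcal/mol, the margin being 0.8 kcal/mol, as far as that range reaches from the median; both margins are on the correction between the two kinds of energy, neither on the level's own error. This step by the coarser rule: -10.4 kcal/mol unchanged, against -8.5 kcal/mol from the calculation, a gap of 1.9 kcal/mol, inside that rule's margin of 2.8 kcal/mol. By the class's median, -10.4 kcal/mol plus 1.8 kcal/mol, the estimate for this step is -8.6 kcal/mol: a gap of 0.1 kcal/mol to the computed -8.5 kcal/mol, inside the class's margin of 0.8 kcal/mol; here the class's rule comes nearer.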